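`COC(=O)[CH2:5][C:8]1([S@@:7](C)=[O:3])CCCC1`

Reading the drawing: C5 is a methylene carbon with two hydrogens, H5 among them, and it stands between the methyl ester group and C8. C8 is a ring carbon that also bears S7, the sulfoxide sulfur. S7 carries a methyl group and O3, and its configuration is specified as drawn. The whole step: `COC(=O)[CH2:5][C:8]1([S@@:7](C)=[O:3])CCCC1>>COC(=O)[CH:5]=[C:8]1CCCC1.C[S:7][OH:3]`. The step drawn here, read from left to right, is a sulfoxide syn elimination.

The left side is one molecule, and its ring is a cyclopentane. The right side has two molecules. One is an unsaturated methyl ester, in which C5 bears one hydrogen and the ester group and is double-bonded to the ring carbon C8. The other is methanesulfenic acid, in which S7 carries the methyl group and O3, and O3 carries the former H5. New on the product side is H5-O3. Gone are H5-C5 and C8-S7. H5 passes from C5 to O3. C5-C8 rises to a double bond. S7 and O3 are drawn doubly bonded on the left and singly bonded on the right. H5 and S7 leave neighbouring carbons, and both end up in the same product molecule.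

The geometries come from B3LYP-D3(BJ)/def2-SVP and stay the same at both levels; each reaction energy is taken between the separate, relaxed molecules of the two sides; the energies are electronic, in the gas phase. For this step the calculation gives a reaction energy of -2.3 kcal/mol at B3LYP/def2-SVP and of 8.7 kcal/mol at B3LYP-D3(BJ)/def2-SVP: the reaction energy shifts by +11.0 kcal/mol; so the reaction energy changes sign with the level. In this class, with 121 steps counted, the same change of level shifts the reaction energy by +8.4 kcal/mol in the median, by +6.2 kcal/mol to +11.4 kcal/mol in eight of ten; this step is among those counted and lies inside that span. Given a further step of the class, the class's rule gives that step's reaction energy at B3LYP-D3(BJ)/def2-SVP as the one at B3LYP/def2-SVP plus 8.4 kcal/mol, with a margin of 3.0 kcal/mol (how far that span reaches from its median); what the margin covers is the shift's spread among the counted steps, not the error of either level. Worked on this step, -2.3 kcal/mol plus 8.4 kcal/mol makes 6.1 kcal/mol; the calculation at B3LYP-D3(BJ)/def2-SVP has 8.7 kcal/mol, 2.6 kcal/mol away, inside the margin; the rule aside, 11.0 kcal/mol separates the value at B3LYP/def2-SVP from the value at B3LYP-D3(BJ)/def2-SVP.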